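`[C@H:5]1([C:2]([N:7]2[CH2:1]CNC[CH2:6]2)=[O:3])c2ccccc2N(S(=O)(=O)c2ccc(OC)c3c2cccc3)[CH2:4]1`

The molecule has an indoline at its centre, a benzene ring fused to a five-membered ring that holds a nitrogen and two carbons of its own. That indoline nitrogen carries a sulfonyl group, and the sulfur joins a naphthalene, with a methoxy group across the same naphthalene ring from the sulfonyl. Carbon C5 of the five-membered ring carries the carbonyl carbon C2, and C4 is the methylene between C5 and the indoline nitrogen. C2 is bonded to N7 of a piperazine, a six-membered ring whose second nitrogen lies opposite N7 and bears a hydrogen.

`[C@H:5]1([C:2]([N:7]2[CH2:1]CNC[CH2:6]2)=[O:3])c2ccccc2N(S(=O)(=O)c2ccc(OC)c3c2cccc3)[CH2:4]1`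

The moving part is C2-N7, the link from the carbonyl to the piperazine. No bond forms or breaks: this is a rotation about the carbon-nitrogen bond in a tertiary amide. C1 and C6 are the ring carbons bonded to N7. C6 and C1 trade places: C6 is on the side of O3 before the turn, C1 after the turn. The source of the energies and structures is a neural network potential named OrbMol v2.

The forecaster began with the amide: the lone pair on N7 leaked into the carbonyl, and turning the axis had to break that overlap. At the transition state N7 was expected to go clearly pyramidal, its lone pair roughly perpendicular to the carbonyl pi system, with the axis stretched almost to a single bond. The branched carbon C5 was thought to crowd the ring methylene beside N7 in the planar start, lifting the ground state and trimming the barrier below that of a plain dialkyl amide. The piperazine chair and the ease with which its nitrogen pyramidalised were counted as a further small help, and nothing in the gas phase favoured the polar planar form. C1 and C6 looked equivalent by the ring's local symmetry, and the forecaster judged the two minima almost level, apart from distant contacts with the indoline and sulfonyl region.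

Barriers start from the starting minimum, in gas-phase electronic energy. The turn meets a 17.1 kcal/mol barrier. A single initial conformer lies behind the barrier. The guess for the barrier, 14.5 kcal/mol, was 2.6 kcal/mol too low. The second minimum sits 4.1 kcal/mol above the first. That leaves 13.0 kcal/mol for the reverse step. The guess of 0.3 kcal/mol for the end minus the start turned out 3.8 kcal/mol too low.

C2-N7 moves from 1.36 Å before the turn to 1.43 Å at the saddle and to 1.36 Å after the turn. The guess for the axis at the saddle point, 1.45 Å, was 0.02 Å too long. How far does N7 give way? The sum of the three bond angles at N7 moves from 360° through about 335° at the saddle to 360°. Before the turn C2-O3 is 1.22 Å, at the transition state 1.20 Å, after the turn 1.22 Å. C2-C5 is 1.53 Å before the turn, 1.52 Å at the saddle and 1.53 Å after the turn.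

The piperazine swings through in two readings. Before the turn the dihedral angle O3-C2-N7-C1 is about 180°, at the saddle point 56°, after the turn about 0°. At the transition state the dihedral angle O3-C2-N7-C6 comes to -69°; it is about 10° before the turn and about -175° after the turn. At the saddle point C6 and C1 straddle the carbonyl plane and lean toward O3. Does the indoline side stay still? C5-C2 turns as well on the way: the torsion C4-C5-C2-O3 reads -12° at the saddle, against about -110° before the turn and about 25° after the turn.

The potential stands in for ωB97M-V with def2-TZVPD. A last note on the route. Only one of the two ways over the top was calculated.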